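`[CH:4]#[N+:5][O-:6].C=CC(=O)[CH:7]=[CH2:9]`

Five atoms carry the whole change at the saddle point, where the keto group is s-cis to the reacting double bond: C4, N5 and O6 of `C#[N+][O-]` and C7 and C9 of `C=CC(=O)C=C` make up the ring of reacting atoms there. The labelled equation is `[CH:4]#[N+:5][O-:6].C=CC(=O)[CH:7]=[CH2:9]>>C=CC(=O)[C@@H:7]1[CH:4]=[N:5][O:6][CH2:9]1`. In the three-atom partner, C4 is drawn with a triple bond to N5, and N5 bears a formal positive charge beside the formal negative charge on O6. In the other partner a keto group stands between two vinyl groups, and one of these, C7 and C9, takes part while its twin stays as drawn. C7 is the carbon joined to the carbonyl carbon, and C9 is the methylene end.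

Two bonds form: C4-C7 closes at the carbon end of the three-atom partner, and O6-C9 closes at its oxygen end. C4-N5 drops to a double bond, and C7-C9 drops to a single bond. The product `C=CC(=O)[C@@H:7]1[CH:4]=[N:5][O:6][CH2:9]1` is neutral as drawn, and C7 has become a stereocentre that still bears the acyl group.

The saddle point and the minima on both sides were optimised at B3LYP-D3(BJ)/def2-SVP in the gas phase; the two other levels considered are single points on those geometries. What this case can show is therefore limited to one matter. How far does the barrier of this step differ when the energy is evaluated at another level? And what does the change of basis set do on top of the change of functional?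

A convention comes before any value: barriers are counted from the separated molecules; unless something else is named they are given in electronic energy, in the gas phase, at B3LYP-D3(BJ)/def2-SVP.

The shifts are taken in the order of the levels' names. With the basis set kept, set against B3LYP-D3(BJ)/def2-SVP, ωB97X-D/def2-SVP//B3LYP-D3(BJ)/def2-SVP raises the barrier, counted from the separated molecules, by 3.6 kcal/mol, both in electronic energy in the gas phase. With the triple-zeta basis set, set against B3LYP-D3(BJ)/def2-SVP, ωB97X-D/def2-TZVP//B3LYP-D3(BJ)/def2-SVP raises the barrier, counted from the separated molecules, by 5.7 kcal/mol, both in electronic energy in the gas phase.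

The barriers themselves stand in the same order: on the geometries optimised at B3LYP-D3(BJ)/def2-SVP, the saddle point's and those of the minima on both sides, the barrier in electronic energy above the separated molecules in the gas phase comes to 8.6 kcal/mol at B3LYP-D3(BJ)/def2-SVP, 12.2 kcal/mol at ωB97X-D/def2-SVP and 14.3 kcal/mol at ωB97X-D/def2-TZVP.

The reaction energies are a separate matter. At the geometry's own level the cycloaddition has a reaction energy of -40.2 kcal/mol in electronic energy between the separate, relaxed molecules of the two sides at B3LYP-D3(BJ)/def2-SVP in the gas phase. The next level gives a reaction energy of -46.3 kcal/mol in electronic energy between the separate, relaxed molecules of the two sides at ωB97X-D/def2-SVP//B3LYP-D3(BJ)/def2-SVP in the gas phase. For the third level the computed value is a reaction energy of -43.3 kcal/mol in electronic energy between the separate, relaxed molecules of the two sides at ωB97X-D/def2-TZVP//B3LYP-D3(BJ)/def2-SVP in the gas phase.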